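In `[H]/N=[CH:6]\[C:9](=[O:4])[NH:5]O`, C9 is a carbonyl carbon: it holds the oxygen O4 by a double bond, and its two single bonds go to the imine carbon C6 and to the nitrogen N5. The whole step, as drawn, is `[H]/N=[CH:6]\[C:9](=[O:4])[NH:5]O>>[O+:4]#[C-:9].[H]/N=[CH:6]\[NH:5]O`. Its class: steps of two public data sets, computed anew, in which bonds between the same elements form, break and change their order in the same pattern. The reactant is an open chain with no ring, an amide whose nitrogen N5 bears one hydrogen and a hydroxy group. Its acyl carbon C9 is joined directly to C6. Beyond C9, the carbon C6 bears one hydrogen and, by a double bond, an unlabelled imine nitrogen, which has a hydrogen of its own. The reacting atoms are therefore C6, C9, N5 and O4, and the hydroxy oxygen and the imine nitrogen stand one bond away from them. Between the two sides of the equation, one bond forms and two break. N5-C6 forms; C9-C6 breaks; N5-C9 breaks. C9-O4, drawn double in the reactant, is drawn triple in `[C-:9]#[O+:4]`, carbon monoxide, where C9 bears O4 alone, with a formal negative charge on C9 and a formal positive charge on O4. The new bond of `[H]/N=[CH:6]\[NH:5]O` is N5-C6: N5 keeps its hydrogen and hydroxy group and now stands on C6, which keeps its hydrogen and its imine double bond. Neither product holds a ring as drawn. At the saddle point, C6, C9 and N5 form a three-membered ring, and C9-O4 lies outside that ring.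

Counted from the minimum at the reactant end of the path: electronic energies, gas phase, geometries from B3LYP-D3(BJ)/def2-SVP throughout. +0.3 kcal/mol: by so much this step's barrier moves from M06-2X/def2-TZVP, 80.4 kcal/mol, to ωB97M-V/def2-TZVP, 80.7 kcal/mol. The 58 steps of its class computed alike show +0.1 kcal/mol in the median for that change, eight of ten between -0.9 kcal/mol and +0.8 kcal/mol: this step lies inside that span. Between M06-2X/def2-TZVP and ωB97M-V/def2-TZVP the class's median move is small, +0.1 kcal/mol: on a next step of this class computed alike it is the allowance that counts: 1.0 kcal/mol around the barrier at M06-2X/def2-TZVP with the median added, as in eight of ten or more of these steps. For this step the sum is 80.5 kcal/mol and the barrier at ωB97M-V/def2-TZVP 80.7 kcal/mol: 0.2 kcal/mol apart, within the allowance; without the median added the miss is 0.3 kcal/mol; this step is itself among the 58 steps counted.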